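We start at the reactant end of the path and put the structures on the board: `C[C:9]#[N+:7][N-:3][C:8](c1ccc([N+](=O)[O-])cc1)=[C:6](C)[CH3:4]>>C/[CH:9]=[N:7]/[N:3]=[C:8](/c1ccc([N+](=O)[O-])cc1)[C:6](C)=[CH2:4]`. On the left, C9 carries a methyl group and stands in a triple bond to N7. N7 bears the formal positive charge and N3 the formal negative charge. N3 is joined to C8, and C8 carries the para-nitrophenyl ring and a double bond to C6. C6 holds two methyl groups; one of them is C4, and H4 is one of its three hydrogens.

On the right, N3 and N7 have no formal charge: C9 carries its methyl group and the former H4 and is double-bonded to N7, N3 is double-bonded to C8, and C6 is double-bonded to C4, which is now a methylene end. The para-nitrophenyl ring on C8 and the other methyl group on C6 are drawn alike on both sides.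

Reading across, H4-C9 forms and H4-C4 breaks. C4-C6 rises to a double bond, C8-N3 rises to a double bond, and C6-C8 drops to a single bond. N7-C9 is drawn triple on the left and double on the right. H4 leaves C4 and arrives at C9, and the atoms between them run C6, C8, N3, N7.

As drawn, from left to right, this step is a [1,6] shift of hydrogen from a methyl group, cis to the dipole on the far carbon of the vinyl group, to the nitrile carbon of an N-vinyl nitrile imine, giving an azine. This shift is one of two rival steps of this nitrile imine, and this calculation does not show it to beat the other, ring closure to a 4H-pyrazole.

We now walk from the reactant end toward the product end, and we fix how to read the numbers: energies are given in electronic energy at B3LYP-D3(BJ)/def2-SVP in the gas phase and a barrier is counted from the minimum at the reactant end of the path, unless something else is named. The bond orders are of Wiberg's kind, in the IAO basis.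

H4 is the atom to watch, with C9 and C4 as its two neighbours. We look at those three atoms here: 5% of the way along the stretch of the path in which the bonds change, the electronic energy at B3LYP-D3(BJ)/def2-SVP in the gas phase lies 8.9 kcal/mol above the minimum at the reactant end of the path; H4-C9 measures 1.96 Å (bond order 0.06), H4-C4 measures 1.11 Å (0.88).

Where does the transition state lie? 50% of the stretch of the path in which the bonds change lies before the transition state.

How high does the transition state stand? The calculation gives an 18.1 kcal/mol barrier above the minimum at the reactant end of the path, in electronic energy at B3LYP-D3(BJ)/def2-SVP in the gas phase. Beside that barrier stands a 21.7 kcal/mol barrier above the minimum at the reactant end of the path, in electronic energy at ωB97M-V/def2-TZVP//B3LYP-D3(BJ)/def2-SVP in the gas phase.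

How much of their change in bond order have H4-C4 and H4-C9 made at the transition state? The two forming and breaking bonds have made 44% of their change in bond order at the transition state, on average: by that measure (under 40% early, over 60% late) it is central; where it lies on the way, in per cent of the stretch, is another measure.

The path has a single stage.

We look again at H4, C9 and C4: 98% of the way along the stretch of the path in which the bonds change, the electronic energy at B3LYP-D3(BJ)/def2-SVP in the gas phase lies 1.2 kcal/mol above the minimum at the reactant end of the path; H4-C9 measures 1.10 Å (bond order 0.87), H4-C4 measures 2.01 Å (0.04).

Note that the point at 98% of that stretch is not the path's end: its energy stands 25.9 kcal/mol above the minimum at the product end of the path. The step shows a reaction energy that comes to -24.7 kcal/mol between the minima at the two ends of the path, in electronic energy at B3LYP-D3(BJ)/def2-SVP in the gas phase.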